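`O[C:9](O)=[O:2].C[CH:7]=[CH2:3]`

The ring of atoms in which the bonds change has four members, C7, C9, O2 and C3, at the saddle point of `O[C:9](O)=[O:2].C[CH:7]=[CH2:3]>>C[C@H:7]1[C:9](O)(O)[O:2][CH2:3]1`. In this step, as in every member of its class, a carbon-carbon bond forms, a carbon-oxygen bond forms, a carbon-carbon double bond becomes a single bond and a carbon-oxygen double bond becomes a single bond; the members are steps that start from two molecules, all from a public data set and recomputed here. For the class it counts which bonds change and which of them share an atom, nothing else in the molecules; no member has more than 10 non-hydrogen atoms. Now the partners, for my own reference. `[O:2]=[C:9](O)O` is carbonic acid: C9 is its one carbon, double-bonded to O2 and carrying two hydroxyl groups. `[CH2:3]=[CH:7]C` is propene: C7 is the inner alkene carbon, with a methyl group and one hydrogen on it, and C3 is the methylene end. The pairing is easy to flip when redrawing this: C7-C9 is a new bond between the methyl-bearing alkene carbon and the carbonyl carbon, and C3-O2 is a new bond between the methylene end and the carbonyl oxygen. C7-C3 drops to a single bond, and C9-O2 drops to a single bond. The product `C[C@@H:7]1[CH2:3][O:2][C:9]1(O)O` has a four-membered ring of three carbons and one oxygen. C9 now bears O2, C7 and both hydroxyl groups; C7 bears its methyl group, one hydrogen, C3 and C9, and it is a stereocentre, drawn as a single configuration; C3 is a ring methylene on O2; O2 is the ring oxygen, between C9 and C3. The two barriers told here count from the separated molecules; in this class two molecules meet at the saddle point; all at B3LYP-D3(BJ)/def2-SVP, geometries and harmonic frequencies too, as ideal gases at 298.15 K and 1 atm each. Zero-point energy, thermal enthalpy and entropy all change on the way up; the first two changes, and minus the temperature times the third, make the electronic barrier a free energy of activation. The electronic barrier of this step, 62.2 kcal/mol, becomes 73.8 kcal/mol in free energy: the correction amounts to +11.6 kcal/mol. The entropy term alone comes to +12.1 kcal/mol: at the saddle point two molecules move as one unit, and free motion has turned into vibration. 181 steps counted for the class: a median correction of +13.7 kcal/mol, four in five between +12.1 kcal/mol and +15.3 kcal/mol; this step's correction lies under that range. A margin of 1.6 kcal/mol around the electronic barrier plus 13.7 kcal/mol took in at least four in five of these steps: keep it for a further step. 62.2 kcal/mol plus 13.7 kcal/mol makes 75.9 kcal/mol; computed: 73.8 kcal/mol; the gap, 2.1 kcal/mol, lies outside the margin.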